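The one bond that has to break in `O=[N+]([O-])c1cccc([C:7]2=[CH:8][CH2:4][S:6][CH:3]=[CH:9]2)c1>>O=[N+]([O-])c1cccc(/[C:7]([CH:8]=[CH2:4])=[CH:9]/[CH:3]=[S:6])c1` is S6-C4, and no bond forms between atoms that were apart. Read the left side as drawn: a ring of six atoms, S6, C3, C9, C7, C8 and C4, with sulfur bonded to C3 and to C4, the saturated carbon C4 carrying two hydrogens, and the benzene ring with its nitro group attached at C7. On the right side the same six atoms make an open chain, with S6 at one end, bonded to C3 alone, and C4 as a methylene end at the other. The double bonds have to move with the break. C8-C7 drops to a single bond, and C9-C3 drops to a single bond. C4-C8 rises to a double bond, C7-C9 rises to a double bond, and S6-C3 rises to a double bond. The benzene ring and its nitro group are drawn alike on both sides.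

The step drawn here, read from left to right, is a six-electron ring opening of a 2H-thiopyran, in which the bond from sulfur to the saturated ring carbon breaks, to an open-chain thiocarbonyl compound with a cis middle double bond.

The saddle point and the minima on both sides were optimised at B3LYP-D3(BJ)/def2-SVP, and every other level in this discussion is a single point on those structures. Three questions are open. How high does the saddle point stand above the ring? Where does the open chain lie relative to the ring? How far do those two numbers differ from one level to the next?

The setting, unless another is named: electronic energy, B3LYP-D3(BJ)/def2-SVP, the gas phase; a barrier is measured from the reactant at its lowest located minimum. Breaking S6-C4 and moving the double bonds meets a barrier in electronic energy above the reactant at its lowest located minimum at B3LYP-D3(BJ)/def2-SVP in the gas phase that comes to 23.3 kcal/mol. The open chain comes with a reaction energy of 15.3 kcal/mol in electronic energy between the reactant and the product, each at its lowest located minimum at B3LYP-D3(BJ)/def2-SVP in the gas phase.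

Three further levels are on hand for this one saddle point, and their names offer an order. Take first the level that carries the basis set of the optimisation under another name of functional. The single point there yields a barrier in electronic energy above the reactant at its lowest located minimum at PBE0-D3(BJ)/def2-SVP//B3LYP-D3(BJ)/def2-SVP in the gas phase that comes to 27.8 kcal/mol, and the open chain stands at a reaction energy of 20.5 kcal/mol in electronic energy between the reactant and the product, each at its lowest located minimum at PBE0-D3(BJ)/def2-SVP//B3LYP-D3(BJ)/def2-SVP in the gas phase. In electronic energy in the gas phase, the change from B3LYP-D3(BJ)/def2-SVP to PBE0-D3(BJ)/def2-SVP//B3LYP-D3(BJ)/def2-SVP raises the barrier, counted from the reactant at its lowest located minimum, by 4.5 kcal/mol.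

Next comes a level with a different functional and a different basis set of the same family. Its single point yields a barrier in electronic energy above the reactant at its lowest located minimum at M06-2X/def2-TZVP//B3LYP-D3(BJ)/def2-SVP in the gas phase that comes to 30.2 kcal/mol, and the open chain stands at a reaction energy of 19.1 kcal/mol in electronic energy between the reactant and the product, each at its lowest located minimum at M06-2X/def2-TZVP//B3LYP-D3(BJ)/def2-SVP in the gas phase. In electronic energy in the gas phase, the change from B3LYP-D3(BJ)/def2-SVP to M06-2X/def2-TZVP//B3LYP-D3(BJ)/def2-SVP raises the barrier, counted from the reactant at its lowest located minimum, by 6.9 kcal/mol.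

The remaining level leaves that family of basis sets. On the same structures it yields a barrier in electronic energy above the reactant at its lowest located minimum at ωB97X-D/6-311+G(d,p)//B3LYP-D3(BJ)/def2-SVP in the gas phase that comes to 29.1 kcal/mol, and the open chain stands at a reaction energy of 17.8 kcal/mol in electronic energy between the reactant and the product, each at its lowest located minimum at ωB97X-D/6-311+G(d,p)//B3LYP-D3(BJ)/def2-SVP in the gas phase. In electronic energy in the gas phase, the change from B3LYP-D3(BJ)/def2-SVP to ωB97X-D/6-311+G(d,p)//B3LYP-D3(BJ)/def2-SVP raises the barrier, counted from the reactant at its lowest located minimum, by 5.8 kcal/mol.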